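From `[H]/N=[CH:7]/[C:1](C)=[C:8](/N)[N:4](N)N>>C[C:1]#[C:8]N.[H]/N=[CH:7]/[N:4](N)N`, the bonds to make and break: N4-C7 forms, C1-C7 breaks, N4-C8 breaks, and C8-C1 goes from double to triple. A carbon-nitrogen bond forms, a carbon-carbon bond breaks, a carbon-nitrogen bond breaks and a carbon-carbon double bond becomes a triple bond: this pattern the step shares with the other members of its class, steps that start from one molecule, all from a public data set, all recomputed alike. The sorting looks at the changing bonds and at which of them share an atom, at nothing beyond in the molecule; the members hold up to 10 non-hydrogen atoms.

The reactant is a single open chain built on the double bond between C1 and C8. C1 bears a methyl group and C7. C7 carries one hydrogen and a double bond to a nitrogen with a hydrogen of its own, an imine end. C8 bears an amino group and N4. N4 has three single bonds, to C8 and to two amino groups, and stands in the middle of a chain of three nitrogens. The two bonds that break start from C1 and C8, and the bond that forms joins their outer ends, C7 and N4. At the saddle point the reacting atoms C1, C7, N4 and C8 form a ring of four atoms. One molecule gives two. In `C[C:1]#[C:8]N` the triple bond joins C1, now bearing only its methyl group, to C8, now bearing only its amino group. In `[H]/N=[CH:7]/[N:4](N)N` the imine carbon C7 now bears N4 directly.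

Electronic energies in the gas phase, barriers from the minimum at the reactant end of the path; both levels on geometries from B3LYP-D3(BJ)/def2-SVP. From B3LYP/def2-SVP to B3LYP-D3(BJ)/def2-SVP this step's barrier goes from 89.3 kcal/mol to 89.6 kcal/mol: by +0.3 kcal/mol. Among the 56 steps of its class computed alike the median move is -0.1 kcal/mol; between -1.1 kcal/mol and +0.5 kcal/mol lie eight of ten: this step lies inside that span. In the median the class hardly moves, by -0.1 kcal/mol: what matters is the allowance; for a next step of this class computed alike, add the class's median to its barrier at B3LYP/def2-SVP and allow 1.0 kcal/mol either way for the barrier at B3LYP-D3(BJ)/def2-SVP: the sum lay that near in eight of ten or more of the steps counted. This step's own barriers, 89.3 kcal/mol at B3LYP/def2-SVP and 89.6 kcal/mol at B3LYP-D3(BJ)/def2-SVP, differ by 0.3 kcal/mol; the class's median added gives a sum of 89.2 kcal/mol, 0.4 kcal/mol away: within the allowance; here the barrier at B3LYP/def2-SVP taken as it is lies nearer than the sum. This step is one of the 56 steps counted.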